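Shown `COC/[CH:8]=[CH:2]/[CH2:6][N+:4](C)(C)[O-:9]>>COC[C@@H:8]([CH:2]=[CH2:6])[O:9][N:4](C)C`, the forecaster thought of one single move with no charged intermediate along the way. The step drawn here, read from left to right, is a [2,3]-Meisenheimer rearrangement of an allylic amine oxide.

Start with what the drawing gives. N4 carries two methyl groups, the oxide oxygen O9 and the chain through C6, with a formal plus on nitrogen and a formal minus on oxygen. C6 is joined to C2, C2 is double-bonded to C8, and C8 carries the methoxymethyl group. Going from left to right, C8-O9 forms and C6-N4 breaks, while C2-C6 rises to a double bond and C8-C2 drops to a single bond.

The forecaster reasoned that the nitrogen-oxygen bond in the reactant would be weak. The product should trade a carbon-nitrogen bond for a much stronger carbon-oxygen bond and should relieve the separation of charge, so the forecaster expected a strongly downhill step. The forecaster argued that such a step would put its transition state toward the reactant side, with both partial bonds still long and the alkene still largely intact. The forecaster concluded that the transition state would be early.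

The groups were expected to adjust this only modestly. The forecaster thought the two methyl groups on nitrogen would weaken C6-N4 slightly and ease its departure. It reasoned that the methoxymethyl group would be mildly electron-withdrawing through its ether oxygen and would make C8 the more substituted end. The forecaster expected that substitution to raise the barrier a little. The forecaster assumed the entropic cost would be small, so the free-energy barrier should sit close to the enthalpic one. It guessed a figure for the barrier on these lines. It also guessed a length for each partial bond, with C6-N4 stretched and C8-O9 still long.

A chemist reading the result wants three things from it: how high the climb is, how long the two changing bonds are at the top, and what the top looks like. Unless something else is named, an energy here is a free energy (low modes after Grimme, 1 atm) at ωB97M-V/def2-TZVP on geometries from B3LYP-D3(BJ)/def2-SVP in the gas phase and a barrier is counted from the minimum at the reactant end of the path.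

The climb comes out as a barrier of 16.9 kcal/mol above the minimum at the reactant end of the path, in free energy (low modes after Grimme, 1 atm) at ωB97M-V/def2-TZVP//B3LYP-D3(BJ)/def2-SVP in the gas phase. The blind forecast of 22.0 kcal/mol for the barrier in free energy (low modes after Grimme, 1 atm) above the minimum at the reactant end of the path at ωB97M-V/def2-TZVP//B3LYP-D3(BJ)/def2-SVP in the gas phase proved 5.1 kcal/mol too high.

Next, the bond that has to go. It starts as C6-N4 measuring 1.56 Å at the reactant end of the path. The saddle point shows C6-N4 measuring 2.17 Å at the transition state. The forecast of 2.05 Å for C6-N4 proved 0.12 Å too short, which counts as a hit.

Then the bond being made, which settles as C8-O9 measuring 1.43 Å at the product end of the path. The optimised saddle point has C8-O9 measuring 2.17 Å at the transition state. The forecast of 2.15 Å for C8-O9 proved 0.02 Å too short, which counts as a hit.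

Lengths alone give only part of the view, so bond orders and charges come in here. The charges are IAO charges and the bond orders are of Wiberg's kind, in the IAO basis, at B3LYP-D3(BJ)/def2-SVP.

The two atoms of the nitrogen-oxygen unit start out as O9 with a charge of -0.70 e at the reactant end of the path and N4 with a charge of 0.28 e. Their counterparts at the saddle point are O9 with a charge of -0.49 e at the transition state and N4 with a charge of 0.15 e. The two carbon ends start out as C8 with a charge of -0.11 e at the reactant end of the path and C6 with a charge of -0.16 e. The saddle point has C8 with a charge of -0.04 e at the transition state and C6 with a charge of -0.24 e.

Now the bonds themselves. In the calculation the two that change outright stand as C8-O9 with a bond order of 0.30 and C6-N4 with a bond order of 0.34. Along the carbon chain stand C8-C2 with a bond order of 1.49 and C2-C6 with a bond order of 1.44. C8-O9 has covered 31% of the way to its product bond order, and C6-N4 has covered 60% of the way to its product bond order. C6-N4 is further along than C8-O9 at the transition state. The two forming and breaking bonds have made 46% of their change in bond order on average at the transition state.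

The motion across the top tells the same kind of thing in another way. The saddle point has a single imaginary frequency of 162i cm-1. Of the stretching of the two forming and breaking bonds in the imaginary mode, C8-O9 makes up 50%.

That leaves the look of the transition state as a whole. The blind forecast that the transition state would be early does not hold: this is a central transition state.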